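How high is the barrier of `CO[C:7]1=[C:8](C(C)=O)[C@@H:2]2CC[C@H:5]1[C:1]2=[O:9]>>CO[C:7]1=[CH:5]CC[CH:2]=[C:8]1C(C)=O.[C-:1]#[O+:9]`, and what does its transition state look like?

Begin with what the forecaster could see: the two sides of the step as drawn, the bonds that change, the level and the medium. It could see no number of the calculation. Let us read the drawing slowly, as it did. In the reactant, C1 is a carbonyl carbon, double-bonded to O9, and it bridges C2 and C5. Two further bridges join C2 and C5: a chain of two methylene carbons and the C7-C8 double bond. The atoms C2, C8, C7, C5 and the two methylene carbons make up a six-membered ring, and C1 spans it. C7 carries the methoxy group and C8 carries the acetyl group. C2 is the neighbour of C8, and C5 is the neighbour of C7.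

The product side shows the same six-membered ring with double bonds at C2-C8 and C7-C5, and beside it carbon monoxide. The changes can be read off from the two sides. C2-C1 and C5-C1 break, C2-C8 and C7-C5 rise to double bonds, C8-C7 drops to a single bond, and C1-O9 becomes the triple bond of carbon monoxide.

The step drawn here, read from left to right, is a cheletropic loss of carbon monoxide from a cyclic ketone to a diene.

From these structures the forecaster reasoned that the step would have a strong pull forward: a very stable diatomic would leave and a conjugated diene would form. It expected further help from the methoxy group on C7 pushing electron density toward the acetyl group on C8. It reasoned that the C7-C8 double bond would make the loss easy, because the p orbitals developing on C2 and C5 would pass at once into conjugation. The forecaster concluded that the climb should be easy.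

Then came the two breaking bonds. The forecaster argued that C2 and C5 sat in slightly different surroundings, and it expected the two bonds to stretch unequally. It reasoned that the bond on the side where the methoxy oxygen would better stabilize positive character should lag, but this has the usual rule backwards: such stabilization helps a bond to break, and would act at C2 rather than C5. It guessed C2-C1 to be the longer of the two. Both should stretch beyond a normal single bond and stay short of full separation. The forecaster pictured the transition state midway along the path.

Now let us turn to the calculation, taking the energy to begin with. The level is ωB97M-V/def2-TZVP//B3LYP-D3(BJ)/def2-SVP in the gas phase and the energies are given in electronic energy, unless something else is named; a barrier is counted from the minimum at the reactant end of the path. The calculation gives a barrier of 38.8 kcal/mol in electronic energy above the minimum at the reactant end of the path at ωB97M-V/def2-TZVP//B3LYP-D3(BJ)/def2-SVP in the gas phase. The blind forecast of 19.0 kcal/mol for the barrier in electronic energy above the minimum at the reactant end of the path at ωB97M-V/def2-TZVP//B3LYP-D3(BJ)/def2-SVP in the gas phase was 19.8 kcal/mol too low. Next comes a reaction energy of 7.5 kcal/mol in electronic energy between the minima at the two ends of the path at ωB97M-V/def2-TZVP//B3LYP-D3(BJ)/def2-SVP in the gas phase. The forecast of a strong pull forward does not hold in electronic energy at this level: the step is uphill.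

What about the two bonds to C1? The bridge starts out with C2-C1 measuring 1.53 Å at the reactant end of the path and C5-C1 measuring 1.56 Å. The optimised saddle point has C2-C1 measuring 1.97 Å at the transition state. The forecast of 2.20 Å for C2-C1 was 0.23 Å too long. On the C5 side, the same structure has C5-C1 measuring 2.32 Å. The forecast of 2.10 Å for C5-C1 was 0.22 Å too short.

How far has each bond come? Here, by bond order is meant the Wiberg bond order in the IAO basis, by charge the IAO charge, at B3LYP-D3(BJ)/def2-SVP. The two bonds to C1 show a bond order of 0.46 for C2-C1 at the transition state and a bond order of 0.27 for C5-C1. Around the ring, the computed structure has a bond order of 1.31 for C2-C8, a bond order of 1.43 for C7-C5 and a bond order of 1.24 for C8-C7. The departing carbonyl has a bond order of 2.25 for C1-O9. On its carbon, the path carries a charge of 0.40 e on C1 at the reactant end of the path and a charge of 0.20 e on C1 at the transition state.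

Now the course of the path. The path runs in one stage. Along the path C5-C1 changes before C2-C1. For the two breaking bonds, C2-C1 stands at 50% of its change in bond order at the transition state, and C5-C1 stands at 70% of its change in bond order. On average the two breaking bonds stand at 60% of their change in bond order. The blind forecast that the transition state would be central does not hold: the transition state is late.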